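`CC(C)/[CH:2]=[S+:7]/[O-:1].c1cc(C[C:5]#[CH:6])co1`

C2 of the sulfine carries an isopropyl group and one hydrogen, and it is doubly bonded to S7, which bears O1. In the alkyne, C6 is the terminal carbon with its hydrogen, and C5 carries a methylene group that links it to a furan ring. The reaction as drawn is `CC(C)/[CH:2]=[S+:7]/[O-:1].c1cc(C[C:5]#[CH:6])co1>>CC(C)[C@@H:2]1[S:7][O:1][CH:6]=[C:5]1Cc1ccoc1`. The step drawn here, read from left to right, is a 1,3-dipolar cycloaddition of a sulfine (a thiocarbonyl oxide) to an alkyne. The bonds C2-C5 and O1-C6 form, and a five-membered ring of C2, S7, O1, C6 and C5 closes. C2-S7 drops to a single bond, and C5-C6 is drawn double in the product.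

The forecaster reasoned that the methylene group insulates the furan ring from the alkyne. It reasoned that this alkyne would be a sluggish partner for a moderately reactive sulfine. Some extra cost was expected from an asynchronous approach at the soft sulfur centre. The forecaster expected the loss of a triple bond and a weak carbon-sulfur pi bond to release energy, and it reasoned that the weak sulfur-oxygen single bond of the ring would temper the gain.

How high does the step climb? Energies are given in electronic energy at ωB97M-V/def2-TZVP//B3LYP-D3(BJ)/def2-SVP in the gas phase, unless something else is named, and a barrier is counted from the separated molecules. For this saddle point the calculation arrives at a barrier in electronic energy above the separated molecules at ωB97M-V/def2-TZVP//B3LYP-D3(BJ)/def2-SVP in the gas phase that comes to 21.8 kcal/mol. The blind forecast of 22.0 kcal/mol for the barrier in electronic energy above the separated molecules at ωB97M-V/def2-TZVP//B3LYP-D3(BJ)/def2-SVP in the gas phase lies 0.2 kcal/mol over the calculated value and counts as a hit.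

The same saddle point can be quoted in other kinds of energy. The first entry is a barrier in electronic energy with zero-point energy above the separated molecules at ωB97M-V/def2-TZVP//B3LYP-D3(BJ)/def2-SVP in the gas phase that comes to 23.1 kcal/mol. Next comes a barrier in enthalpy above the separated molecules at ωB97M-V/def2-TZVP//B3LYP-D3(BJ)/def2-SVP in the gas phase that comes to 22.5 kcal/mol. The quantity that enters the rate constant comes after these: the difference between the transition state and the separated reactants at a chosen standard state. The harmonic treatment yields a barrier in free energy (harmonic, 1 atm) above the separated molecules at ωB97M-V/def2-TZVP//B3LYP-D3(BJ)/def2-SVP in the gas phase that comes to 36.4 kcal/mol. The treatment of the low modes brings in a barrier in free energy (low modes after Grimme, 1 atm) above the separated molecules at ωB97M-V/def2-TZVP//B3LYP-D3(BJ)/def2-SVP in the gas phase that comes to 37.3 kcal/mol. A change of standard state leads to a barrier in free energy (harmonic, 1 M) above the separated molecules at ωB97M-V/def2-TZVP//B3LYP-D3(BJ)/def2-SVP in the gas phase that comes to 34.5 kcal/mol. Its partner with the low modes treated is a barrier in free energy (low modes after Grimme, 1 M) above the separated molecules at ωB97M-V/def2-TZVP//B3LYP-D3(BJ)/def2-SVP in the gas phase that comes to 35.4 kcal/mol.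

The geometries can also stay fixed while the level of the energy changes. On the geometries optimised at B3LYP-D3(BJ)/def2-SVP, the saddle point's and those of the minima on both sides, the barrier in electronic energy above the separated molecules in the gas phase comes to 10.7 kcal/mol at B3LYP-D3(BJ)/def2-SVP, 21.8 kcal/mol at B3LYP/6-31G(d), 18.5 kcal/mol at ωB97X-D/6-311+G(d,p) and 21.8 kcal/mol at ωB97M-V/def2-TZVP. Each of the other levels can be set against the one that supplied the geometries. In electronic energy in the gas phase, the change from B3LYP-D3(BJ)/def2-SVP to B3LYP/6-31G(d)//B3LYP-D3(BJ)/def2-SVP raises the barrier, counted from the separated molecules, by 11.1 kcal/mol. In the same way, in electronic energy in the gas phase, the change from B3LYP-D3(BJ)/def2-SVP to ωB97X-D/6-311+G(d,p)//B3LYP-D3(BJ)/def2-SVP raises the barrier, counted from the separated molecules, by 7.8 kcal/mol.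

The step leads on to the ring `CC(C)[C@@H]1SOC=C1Cc1ccoc1`. The path closes with a reaction energy in electronic energy between the minima at the two ends of the path at B3LYP-D3(BJ)/def2-SVP in the gas phase that comes to -57.9 kcal/mol. Its counterpart is a reaction energy in electronic energy between the minima at the two ends of the path at ωB97M-V/def2-TZVP//B3LYP-D3(BJ)/def2-SVP in the gas phase that comes to -47.5 kcal/mol. The relaxed molecules give a reaction energy in electronic energy between the separate, relaxed molecules of the two sides at ωB97M-V/def2-TZVP//B3LYP-D3(BJ)/def2-SVP in the gas phase that comes to -54.1 kcal/mol. The blind forecast of -38.0 kcal/mol for the reaction energy in electronic energy between the separate, relaxed molecules of the two sides at ωB97M-V/def2-TZVP//B3LYP-D3(BJ)/def2-SVP in the gas phase lies 16.1 kcal/mol over the calculated value.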